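Which bonds have to be made and broken in `CS[C:3](=[S:7])[O:8][c:9]1ccc(C2CC2)cc1>>CS[C:3]([S:7][c:9]1ccc(C2CC2)cc1)=[O:8]`, and what sits at the reacting atoms?

The bond to be made is C9-S7, and the bond to be broken is C9-O8. As drawn, from left to right, this step is a 1,3 shift of an aryl group from oxygen to sulfur in O-aryl thiono compounds.

Take the reactant. Its carbon C3 has three neighbours: S7 through a double bond, O8 through a single bond, and the sulfur of a methylthio group through a single bond. S7 is bonded to C3 alone. O8 bridges C3 and C9. C9 is a carbon of a benzene ring and bears no hydrogen. The ring carbon opposite C9 bears a cyclopropyl group, a three-membered carbon ring attached through one of its corners, and the other four ring carbons each carry a hydrogen.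

In the product, C9 is bonded to S7, and S7 now bridges C3 and the benzene ring. O8 is bonded to C3 alone: O8-C3 rises to a double bond, and C3-S7 drops to a single bond.

Geometries from B3LYP-D3(BJ)/def2-SVP; on them electronic energies in the gas phase, barriers from the reactant at its lowest located minimum. Between B3LYP/def2-SVP and B3LYP-D3(BJ)/def2-SVP this step's barrier moves by -0.3 kcal/mol: from 41.4 kcal/mol to 41.1 kcal/mol. The moves of 253 steps computed alike in its class have the median -0.2 kcal/mol; eight of ten of those steps lie between -0.5 kcal/mol and +0.3 kcal/mol: this step lies inside that span. At -0.2 kcal/mol the class's median move adds little, so the allowance matters most; the B3LYP-D3(BJ)/def2-SVP barrier of a next step computed alike is estimated from its B3LYP/def2-SVP barrier by adding the class's median, and 0.5 kcal/mol is the allowance: the sum lay that near in eight of ten or more of the steps counted. If nothing is added, this step's barrier at B3LYP/def2-SVP is 0.3 kcal/mol off the one at B3LYP-D3(BJ)/def2-SVP; the sum with the median, 41.2 kcal/mol, is 0.1 kcal/mol off, within the allowance. This step belongs to the 253 steps counted.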